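Notes to self on the nitrile-to-isonitrile step, `[H]/N=C(/C)N[CH2:3][C:1]#[N:5]>>[H]/N=C(/C)N[CH2:3][N+:5]#[C-:1]`.

Start with what the drawing shows. The reactant `[H]/N=C(/C)N[CH2:3][C:1]#[N:5]` has a methylene carbon, C3, sitting between two things. On one side is the amine nitrogen of an amidine unit, whose central carbon also carries a methyl group and an imine nitrogen with one hydrogen. On the other side is the cyano group, attached through its carbon C1, with N5 at the outer end of the triple bond. In the product `[H]/N=C(/C)N[CH2:3][N+:5]#[C-:1]` the same two-atom unit is attached the other way round. N5 is now bonded to C3 and carries a formal positive charge, and C1 is the terminal atom with a formal negative charge. The amidine part is drawn identically on both sides.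

So only two bonds change. C3-C1 breaks, and C3-N5 forms. The triple bond between C1 and N5 is drawn as a triple bond throughout. The two-atom unit has to swing round on C3, and at the saddle point the reacting atoms C3, C1 and N5 form a ring of three atoms.

Conventions for all energies below: barriers are counted from the minimum at the reactant end of the path; unless something else is named they are given in electronic energy, in the gas phase, at B3LYP-D3(BJ)/def2-SVP. That is also the level at which the saddle point and the minima on both sides were optimised. The other levels are single points on those geometries.

Questions I want answered. How high is the climb for this swing? How much does the number move when the dispersion term is left out, and how much when I go to each of the two other levels? Does the reaction energy move as well?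

Shifts come ahead of the absolute numbers. For the dispersion term the calculation finds that at B3LYP-D3(BJ)/def2-SVP, in electronic energy, the D3(BJ) dispersion term moves the barrier, counted from the minimum at the reactant end of the path, by 0.6 kcal/mol, which counts as about the same. Next level: set against B3LYP-D3(BJ)/def2-SVP, M06-2X/def2-TZVP//B3LYP-D3(BJ)/def2-SVP lowers the barrier, counted from the minimum at the reactant end of the path, by 1.7 kcal/mol, both in electronic energy in the gas phase. Then the remaining one: set against B3LYP-D3(BJ)/def2-SVP, ωB97M-V/def2-TZVP//B3LYP-D3(BJ)/def2-SVP lowers the barrier, counted from the minimum at the reactant end of the path, by 2.7 kcal/mol, both in electronic energy in the gas phase.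

Now the barriers themselves, same order of levels. The calculation finds that, with the saddle point and the minima on both sides kept as optimised at B3LYP-D3(BJ)/def2-SVP, the barrier in electronic energy above the minimum at the reactant end of the path in the gas phase comes to 52.2 kcal/mol at B3LYP-D3(BJ)/def2-SVP, 52.9 kcal/mol at B3LYP/def2-SVP, 50.5 kcal/mol at M06-2X/def2-TZVP and 49.6 kcal/mol at ωB97M-V/def2-TZVP.

Reaction energies, again in the same order. At the geometry's own level the calculation gives a 17.1 kcal/mol reaction energy in electronic energy between the minima at the two ends of the path at B3LYP-D3(BJ)/def2-SVP in the gas phase. With the dispersion term left out it gives a 17.3 kcal/mol reaction energy in electronic energy between the minima at the two ends of the path at B3LYP/def2-SVP//B3LYP-D3(BJ)/def2-SVP in the gas phase. The next single point gives a 16.9 kcal/mol reaction energy in electronic energy between the minima at the two ends of the path at M06-2X/def2-TZVP//B3LYP-D3(BJ)/def2-SVP in the gas phase. The remaining single point gives a 17.2 kcal/mol reaction energy in electronic energy between the minima at the two ends of the path at ωB97M-V/def2-TZVP//B3LYP-D3(BJ)/def2-SVP in the gas phase.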